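Which bonds have to be made and broken in `CC(C)[C:4]#[N+:5][O-:6].C/[CH:8]=[CH:9]/C(F)(F)F>>CC(C)[C:4]1=[N:5][O:6][C@@H:9](C(F)(F)F)[C@@H:8]1C`? Two bonds form: C4-C8 and O6-C9. No bond breaks outright. C4-N5 drops to a double bond, C8-C9 drops to a single bond, and N5-O6 is drawn as a single bond on both sides.

What does each partner bring to this? The left partner is a nitrile oxide: an isopropyl group on C4, a triple bond from C4 to N5, a formal plus charge on N5 and a formal minus charge on O6. The chain C4, N5, O6 offers three atoms to a ring. The right partner is an alkene drawn trans, with a methyl group on C8 and a trifluoromethyl group on C9. It offers two atoms.

Which end meets which? As drawn, C4 bonds to C8, the carbon with the methyl group, and O6 bonds to C9, the carbon with the trifluoromethyl group.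

What stands on the product side? A five-membered ring of C4, N5, O6, C9 and C8, an isoxazoline. The formal charges on N5 and O6 are gone. C4 keeps its isopropyl group and stands in a double bond to N5. C8 and C9 are saturated ring carbons, each with one hydrogen, and each is drawn as a stereocentre.

How do the two partners get there? C4-C8 and O6-C9 form in the same step, and at the saddle point the reacting atoms form a ring of five atoms.

How high is the barrier to this ring closure? Energies are electronic, at B3LYP-D3(BJ)/def2-SVP; the barrier is counted from the complex of the two partners; each number in a solvent rests on single points at the gas-phase geometries and is set against the gas phase; 0.5 kcal/mol or less counts as about the same. The calculation finds a barrier of 18.0 kcal/mol in the gas phase.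

The conductor-like model lowers the barrier by 1.0 kcal/mol in acetonitrile and lowers it by 0.5 kcal/mol in toluene: the second counts as about the same as in the gas phase. SMD lowers the barrier by 1.1 kcal/mol in acetonitrile and raises it by 0.1 kcal/mol in toluene: the second counts as about the same as in the gas phase. Between the conductor-like model and SMD the barrier differs most for toluene: by 0.6 kcal/mol, SMD's being the higher.

The charges are IAO charges. The labelled atoms are C4, N5 and O6 of the nitrile oxide and C8 and C9 of the alkene; at them C4-C8 and O6-C9 form, C4-N5 drops to a double bond, C8-C9 drops to a single bond, and N5-O6 stands as a single bond in both drawings. Signs aside, the labelled atoms bear 0.15 e less charge at the transition state than at the reactant end of the path. Of every 100 steps computed alike whose labelled atoms bear over 0.10 e less charge, signs aside, at the transition state, acetonitrile in the conductor-like model lowers the barrier in 31, leaves it about the same in 35 and raises it in 34: this step is one of the 31 with the lower barrier; in SMD acetonitrile lowers this step's barrier.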